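`CC(=O)/[CH:1]=[N+:5](/C)[O-:3].CC(C)C[C:9]#[CH:2]>>CC(=O)[C@H:1]1[N:5](C)[O:3][CH:2]=[C:9]1CC(C)C`

`CC(=O)/[CH:1]=[N+:5](/C)[O-:3].c1coc([C:9]#[CH:2])n1>>CC(=O)[C@H:1]1[N:5](C)[O:3][CH:2]=[C:9]1c1ncco1`

Read from left to right, both reactions drawn here are of one class: each is a 1,3-dipolar cycloaddition of a nitrone to an alkyne.

One thing differs between the two drawings: the group on C9 of the alkyne, an isobutyl chain in the isobutyl member and an oxazole ring in the oxazol-2-yl member. The other partner in both is the same nitrone. C1 carries a hydrogen and an acetyl group and is double-bonded to N5; N5 carries a methyl group and O3, with a formal plus charge on N5 and a formal minus charge on O3. The alkyne is terminal, with its hydrogen on C2 and the varied group on C9. Two bonds form: C1-C9 and O3-C2. No bond is drawn as breaking. C1-N5 drops to a single bond, and C9-C2, triple in the alkyne, is drawn as a double bond in the product. The varied group sits directly on C9, an atom that gains a bond: through a methylene carbon in the isobutyl member, and through the ring carbon between ring oxygen and ring nitrogen in the oxazol-2-yl member. Each product is a neutral five-membered ring running C1, N5, O3, C2, C9, with the acetyl group on C1 and the methyl group on N5.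

No structure is optimised anew for either level: the geometries are those of B3LYP-D3(BJ)/def2-SVP; the kind of energy and the medium stay the same throughout: electronic energy, in the gas phase; two barriers that lie 1.0 kcal/mol or less apart count as too close to call; a barrier means, for both members, the height above the separated molecules.

At B3LYP-D3(BJ)/def2-SVP one finds a barrier of 8.1 kcal/mol for the isobutyl member and of 5.7 kcal/mol for the oxazol-2-yl member: the two lie 2.4 kcal/mol apart, and the oxazol-2-yl member has the lower barrier.

At ωB97M-V/def2-TZVP the calculation gives 12.4 kcal/mol for the isobutyl member and 9.2 kcal/mol for the oxazol-2-yl member: the oxazol-2-yl member has the lower barrier, by 3.2 kcal/mol.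

With the change of level the isobutyl member's barrier moves by +4.3 kcal/mol and the oxazol-2-yl member's by +3.5 kcal/mol; taken as the oxazol-2-yl member's barrier less the isobutyl member's, the gap is -2.4 kcal/mol at B3LYP-D3(BJ)/def2-SVP and -3.2 kcal/mol at ωB97M-V/def2-TZVP, a move of 0.8 kcal/mol.

Among 430 counted pairs that 410 reactions of the class form, barriers move by 4.8 kcal/mol in the median, gaps by 0.5 kcal/mol, each taken without its sign; in eight of ten pairs the gap moves by 0.9 kcal/mol at most; taken over the 282 pairs whose gap is called at B3LYP-D3(BJ)/def2-SVP: the same order at ωB97M-V/def2-TZVP in 232, the other order in 1, too close to call in 49; this pair is one of those counted.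

When a further pair of the class is taken up, what the gap is at B3LYP-D3(BJ)/def2-SVP serves as the estimate at ωB97M-V/def2-TZVP, and eight of ten stay within 0.9 kcal/mol of that; a barrier by itself moves by 4.8 kcal/mol in the median, at least twice as far as a gap (0.5 kcal/mol); these numbers leave aside how near either level comes to the truth.

Here the gap moves by 0.8 kcal/mol, which is within the allowance of 0.9 kcal/mol; the oxazol-2-yl member has the lower barrier at B3LYP-D3(BJ)/def2-SVP and at ωB97M-V/def2-TZVP alike: the order holds.

How often such an estimate holds was counted on some computed cases of the class; for further cases it may hold less often.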